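`CC(=O)[C:1]1=[C:6](C(C)(C)C)[O:8][C:9](=[O:10])[C:5]1=[O:4]>>CC(=O)[C:1]([C:6](C(C)(C)C)=[O:8])=[C:5]=[O:4].[C-:9]#[O+:10]`

`CC(C)(C)[C:6]1=[C:1](C(F)(F)F)[C:5](=[O:4])[C:9](=[O:10])[O:8]1>>CC(C)(C)[C:6]([C:1](C(F)(F)F)=[C:5]=[O:4])=[O:8].[C-:9]#[O+:10]`

As drawn, from left to right, either reaction is a loss of carbon monoxide from a furan-2,3-dione to an alpha-oxoketene.

What stays the same in the acetyl member and the trifluoromethyl member is the ring and every bond that changes in it. Each reactant is a five-membered ring of four carbon atoms and one oxygen atom. Around the ring, C1 is double-bonded to C6; C6 carries a tert-butyl group and is bonded to O8; O8 is bonded to the carbonyl carbon C9, which bears O10; C9 is bonded to the carbonyl carbon C5, which bears O4; and C5 is bonded to C1. Two bonds break in each reaction, O8-C9 and C9-C5, and the ring opens. No bond forms between atoms that start unbonded. C9 departs with O10 as carbon monoxide. C1-C6 drops to a single bond, O8-C6 rises to a double bond, C5-C1 rises to a double bond, and C9-O10 rises to a triple bond. In the open-chain product, C1, C5 and O4 make up the ketene unit, and C6 with O8 is a ketone carbonyl bearing the tert-butyl group. The one group that differs stands on C1: an acetyl group in the acetyl member, a trifluoromethyl group in the trifluoromethyl member. Neither of the two breaking bonds touches C1. Its ring neighbour C5 is one end of C9-C5.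

A gap is called only where it is larger than 1.0 kcal/mol; one set of geometries, from the gas phase, serves both media; the two barriers have the same kind of zero: the reactant at its lowest located minimum; the kind of energy and the level stay the same throughout: electronic energy, at B3LYP-D3(BJ)/def2-SVP. The acetyl member comes to a barrier of 33.2 kcal/mol in the gas phase, the trifluoromethyl member to one of 33.4 kcal/mol, a gap of 0.2 kcal/mol: too close to call. The barriers in a conductor-like polarizable continuum model of acetonitrile are 35.8 kcal/mol for the acetyl member and 37.1 kcal/mol for the trifluoromethyl member: the two lie 1.3 kcal/mol apart, and the acetyl member has the lower barrier. The acetyl member's barrier moves by +2.6 kcal/mol from the gas phase to the conductor-like model of acetonitrile, the trifluoromethyl member's by +3.7 kcal/mol; the gap, the trifluoromethyl member's barrier less the acetyl member's, goes from +0.2 kcal/mol to +1.3 kcal/mol: a move of 1.1 kcal/mol. With 345 pairs of 238 reactions of this class counted, a single barrier moves by a median of 3.0 kcal/mol, the gap of a pair by a median of 0.4 kcal/mol, signs left aside; eight of ten gaps stay within 0.9 kcal/mol; among the 196 pairs with a called gap in the gas phase the order is the same in the conductor-like model of acetonitrile for 183, the other way round for none and too close to call for 13; the count takes in this pair too. For a further pair of this class, the gap in the gas phase stands for the gap in the conductor-like model of acetonitrile, give or take 0.9 kcal/mol in eight cases of ten; a single barrier is another matter: its median move, 3.0 kcal/mol, is at least twice the gap's, 0.4 kcal/mol; these numbers are on the change of medium alone, not on how true the continuum model is. Worked on this pair: a move of 1.1 kcal/mol, beyond the allowance of 0.9 kcal/mol; and an order that cannot be called in the gas phase is called in the conductor-like model of acetonitrile: the lower barrier is the acetyl member's.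

How often such an estimate holds was counted on some computed cases of the class; for further cases it may hold less often.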